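Both reactions run on the same backbone and close the same ring, and the acetoxy case shows it as a chemist draws it: `CC(=O)O[C:8](=[CH2:4])[CH-:1][N+:5](C)=[CH2:9]>>CC(=O)O[C:8]1=[CH:1][N:5](C)[CH2:9][CH2:4]1`. Read along the chain. C4 is a methylene end, double-bonded to C8. C8 is joined to C1, which carries a formal negative charge. C1 is joined to N5, which carries a formal positive charge, a methyl group and a double bond to C9, the second methylene end.

The two ends meet. C9-C4 forms, and in the same step N5-C9 drops to a single bond, C8-C4 drops to a single bond and C1-C8 rises to a double bond. The product, `CC(=O)OC1=CN(C)CC1`, is a five-membered ring with one nitrogen in it.

All of that is common ground. The one change is the group on C8: the acetoxy group, held through oxygen, in one member, and the cyclobutyl ring, held through carbon, in the other, whose reactant is `[CH2:4]=[C:8]([CH-:1][N+:5](=[CH2:9])C)C1CCC1`. The group stands on an atom that forms no new bond of its own, yet C8 belongs to two of the bonds that change order and is joined directly to C4, one end of the new bond. None of the bonds inside the group is among those that change.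

A chemist swapping one group for the other at this position has three plain questions. How high is the barrier in each member? What charge sits on the two ends of the new bond at the transition state? Where does each reaction end up?

What follows is electronic energy at ωB97M-V/def2-TZVP on geometries from B3LYP-D3(BJ)/def2-SVP in the gas phase wherever nothing else is named, with each barrier counted from the reactant at its lowest located minimum. On the barrier, going from the cyclobutyl member to the acetoxy member lowers the barrier in electronic energy above the reactant at its lowest located minimum at ωB97M-V/def2-TZVP//B3LYP-D3(BJ)/def2-SVP in the gas phase by 1.3 kcal/mol, from 10.2 kcal/mol to 8.9 kcal/mol.

Now the transition states, one member beside the other. By bond order is meant the Wiberg bond order in the IAO basis, by charge the IAO charge, at B3LYP-D3(BJ)/def2-SVP. As for the position of the saddle point along the path, the transition state is early in both members.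

C4 is bonded directly to C8. The atom to ask about next is C4, the end of the new bond that sits beside the change. What charge does it carry? The charge on C4 at the transition state of the cyclobutyl member, -0.36 e, and that at the transition state of the acetoxy member, -0.38 e, are about the same. C9 sits on N5, at the other end of the new bond. For this atom, the charge on C9 at the transition state of the cyclobutyl member, -0.27 e, is more negative than that at the transition state of the acetoxy member, -0.24 e.

Once the ring has closed, where does each reaction stand against its reactant? The reaction energy in electronic energy between the separate, relaxed molecules of the two sides at ωB97M-V/def2-TZVP//B3LYP-D3(BJ)/def2-SVP in the gas phase for the cyclobutyl member, -45.1 kcal/mol, is lower than that for the acetoxy member, -43.4 kcal/mol.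

Then the two barriers again, with the geometry's own method: the barrier in electronic energy above the reactant at its lowest located minimum at B3LYP-D3(BJ)/def2-SVP in the gas phase for the cyclobutyl member, 10.3 kcal/mol, and that for the acetoxy member, 10.7 kcal/mol, are about the same.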